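The bonds to be made and broken are read off the labelled reaction `COc1ccc([CH:2]=[N+:3]=[N-:1])cc1.FC(F)(F)C[C:4]#[CH:6]>>COc1ccc([C@@H:2]2[N:3]=[N:1][CH:6]=[C:4]2CC(F)(F)F)cc1`. As drawn, from left to right, this step is a 1,3-dipolar cycloaddition of a diazo compound to an alkyne. The diazo compound `COc1ccc([CH:2]=[N+:3]=[N-:1])cc1` has the chain C2, N3, N1: C2 is double-bonded to N3, which carries a formal positive charge, and N3 is double-bonded to the terminal N1, which carries a formal negative charge. C2 bears one hydrogen and a benzene ring, and a methoxy group stands para to C2 on that ring. The alkyne `FC(F)(F)C[C:4]#[CH:6]` has a triple bond between C4 and C6. C6 is the terminal carbon and bears one hydrogen. C4 bears a methylene group, and that methylene group carries the trifluoromethyl group. Two bonds form on the way to the product `COc1ccc([C@@H:2]2[N:3]=[N:1][CH:6]=[C:4]2CC(F)(F)F)cc1`. C2-C4 joins the diazo carbon to the alkyne carbon that bears the methylene group, and N1-C6 joins the terminal nitrogen to the terminal alkyne carbon. These two new bonds close a five-membered ring of C2, N3, N1, C6 and C4. C2-N3 drops to a single bond, and C4-C6 drops to a double bond. The two ring nitrogens are joined by a double bond and carry no formal charge. C2 has four different substituents in the product: hydrogen, the aryl ring, N3 and C4. The drawing gives this centre one defined configuration. Nothing was optimised in a solvent model: the gas-phase geometries are kept, and the energy in such a model is computed on them as they are; all barriers rest on electronic energies from B3LYP-D3(BJ)/def2-SVP; as its zero a barrier has the separated molecules. From the gas phase to a conductor-like polarizable continuum model of toluene this step's barrier goes from 9.3 kcal/mol to 10.9 kcal/mol: the change of medium shifts the barrier by +1.6 kcal/mol. With 739 steps of this class counted, the same change of medium shifts the barrier by +1.0 kcal/mol in the median, and by +0.1 kcal/mol to +1.7 kcal/mol in eight of ten; this step belongs to those counted and lies within that span. When a further step of the class is taken up, add 1.0 kcal/mol to the value in the gas phase, and the result estimates that step's barrier in the conductor-like model of toluene, plus or minus 0.9 kcal/mol, the farthest that the span runs from its median; the margin speaks of the shift alone and leaves open whether the continuum model is right; more than half of the median shift is margin here (0.9 kcal/mol of 1.0 kcal/mol): the direction carries to a further step, the size much less so. On the present step 9.3 kcal/mol plus 1.0 kcal/mol comes out at 10.3 kcal/mol; in the conductor-like model of toluene the calculation finds 10.9 kcal/mol; the gap, 0.6 kcal/mol, lies inside the margin; without the 1.0 kcal/mol of the rule the gap is 1.6 kcal/mol.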